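Look at what sits on the reacting atoms, you should do that in any case of this kind. The diene `Br[C:1]([CH:6]=[CH2:11])=[CH2:3]` carries a bromine on C1. C1 holds the methylene end C3 directly, and the other methylene end, C11, is reached through C6. The quinone `O=C1C=C(Cl)C(=O)[CH:2]=[CH:7]1` has two ring carbonyl groups and two ring double bonds. The double bond between C2 and C7 has a hydrogen on each carbon. The other double bond, labelled in `O=C1C=CC(=O)[CH:9]=[C:4]1Cl`, joins C4, which bears the chlorine, to C9, which bears a hydrogen. Each of these four carbons stands next to a carbonyl carbon.

Which bonds can form? Each path closes two new bonds, one from C3 and one from C11, and the reacting atoms form a ring of six atoms. C6-C1 rises to a double bond in every path, while C1-C3, C6-C11 and the reacting quinone double bond, C2-C7 or C4-C9, drop to single bonds. There are four ways to pair the atoms. Paths 1 and 2 form C3-C2 and C11-C7. Paths 3 and 4 form C3-C7 and C11-C2. Paths 5 and 6 form C3-C9 and C11-C4. Paths 7 and 8 form C3-C4 and C11-C9. Within each pair the bonds are the same and the name differs: paths 1, 3, 5 and 7 are endo, and paths 2, 4, 6 and 8 are exo. Written out for path 1, the step is `Br[C:1]([CH:6]=[CH2:11])=[CH2:3].O=C1C=C(Cl)C(=O)[CH:2]=[CH:7]1>>O=C1C=C(Cl)C(=O)[C@@H:2]2[CH2:3][C:1](Br)=[CH:6][CH2:11][C@H:7]12`.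

What would you expect from the drawings alone? The forecaster expected the biggest split to come from the choice of double bond. It reasoned that bonding at C4 would build a quaternary centre and force the diene past the halogen. It thought that the chlorine would also donate lone-pair density into its own double bond. The forecaster judged that every path on the double bond between C2 and C7 would lie below every path on the double bond between C4 and C9. It reasoned that C7 would carry the larger empty-orbital coefficient and that the bromine would enlarge the diene coefficient at C3. The forecaster expected that paths 3 and 4 would be preferred over paths 1 and 2. It expected that the endo approach would outweigh the bias from the bromine, so path 1 should sit between paths 3 and 4. It reasoned that bonding C3 to C9 would keep the bromine-bearing end away from the chlorine, so path 7 should sit between paths 5 and 6.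

Energies are given in electronic energy at ωB97M-V/def2-TZVP//B3LYP-D3(BJ)/def2-SVP in the gas phase, unless something else is named, and a barrier is counted from the separated molecules. As for the sequence of all eight, the blind forecast that the barriers would rise in the order path 3, path 1, path 4, path 2, path 5, path 7, path 6 and path 8 does not hold: in rising order of the barrier in electronic energy above the separated molecules at ωB97M-V/def2-TZVP//B3LYP-D3(BJ)/def2-SVP in the gas phase: path 3, 12.9 kcal/mol, and path 1, 13.1 kcal/mol, about the same; path 5, 14.6 kcal/mol, and path 7, 14.6 kcal/mol, about the same; path 4, 15.8 kcal/mol, and path 2, 15.9 kcal/mol, about the same; path 6, 17.5 kcal/mol, and path 8, 18.1 kcal/mol, about the same.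

Look at paths 3 and 1, both endo, with the diene ends paired the opposite way round. The barrier in electronic energy above the separated molecules at ωB97M-V/def2-TZVP//B3LYP-D3(BJ)/def2-SVP in the gas phase of path 1 and that of path 3 lie 0.2 kcal/mol apart, which counts as about the same. Path 3 and path 1 lie too close to name a winner. Across the series you have a range of 5.2 kcal/mol between the lowest and the highest value of the barrier in electronic energy above the separated molecules at ωB97M-V/def2-TZVP//B3LYP-D3(BJ)/def2-SVP in the gas phase in the series. What of the exo partner of path 3? The barrier in electronic energy above the separated molecules at ωB97M-V/def2-TZVP//B3LYP-D3(BJ)/def2-SVP in the gas phase of path 4 lies 2.9 kcal/mol above that of path 3. And path 5, on the chlorine-bearing double bond? The barrier in electronic energy above the separated molecules at ωB97M-V/def2-TZVP//B3LYP-D3(BJ)/def2-SVP in the gas phase of path 5 lies 1.7 kcal/mol above that of path 3.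

What do the transition states look like? By bond order is meant the Wiberg bond order in the IAO basis, at B3LYP-D3(BJ)/def2-SVP. The transition state is early in all eight paths.

Begin with paths 1 and 2. At the transition state of path 1, C3-C2 and C11-C7 are about equally far along, with a synchronicity of 0.99 at the transition state of path 1. At the transition state of path 2, C3-C2 and C11-C7 are about equally far along, with a synchronicity of 0.98 at the transition state of path 2.

Paths 3 and 4 pair the same two carbons the other way round. C11-C2 has made 32% of its change in bond order at the transition state of path 3, and C3-C7 has made 36% of its change in bond order. Path 3 comes to a synchronicity of 0.93 at the transition state of path 3. Path 4 shows a synchronicity of 0.92 at the transition state of path 4.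

Now the chlorine-bearing double bond. At the transition state of path 5, C3-C9 is further along than C11-C4, with a synchronicity of 0.75 at the transition state of path 5. C3-C9 has made 45% of its change in bond order at the transition state of path 5, and C11-C4 has made 27% of its change in bond order. At the transition state of path 6, C11-C4 is less advanced than C3-C9, with a synchronicity of 0.78 at the transition state of path 6.

Paths 7 and 8 join C3 to C4 and C11 to C9. C11-C9 has made 41% of its change in bond order at the transition state of path 7, and C3-C4 has made 30% of its change in bond order. Path 7 comes to a synchronicity of 0.84 at the transition state of path 7. The two forming bonds have made 36% of their change in bond order on average at the transition state of path 8, and path 8 shows a synchronicity of 0.90 at the transition state of path 8.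

What about the level used to find the geometries? Path 3 has a barrier of 5.8 kcal/mol in electronic energy above the separated molecules at B3LYP-D3(BJ)/def2-SVP in the gas phase on path 3. Path 1 has a barrier of 5.8 kcal/mol in electronic energy above the separated molecules at B3LYP-D3(BJ)/def2-SVP in the gas phase on path 1.

And the reaction energies? In rising order of the reaction energy in electronic energy between the separate, relaxed molecules of the two sides at ωB97M-V/def2-TZVP//B3LYP-D3(BJ)/def2-SVP in the gas phase: path 5, -46.4 kcal/mol, and path 6, -46.4 kcal/mol, and path 7, -46.3 kcal/mol, and path 8, -46.2 kcal/mol, and path 1, -46.0 kcal/mol, and path 2, -46.0 kcal/mol, and path 3, -46.0 kcal/mol, and path 4, -46.0 kcal/mol, about the same.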